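How long are the two bonds at the reacting carbon at the transition state of this step? The reaction as drawn is `N#Cc1cc(F)c(-c2[c:3]([Cl:1])nc3n(c2N2CCCCCC2)ncn3)c(c1)F.c1[n-:2]ncc1>>c1(cc(F)c(-c2[c:3](nc3n(c2N2CCCCCC2)ncn3)-[n:2]2nccc2)c(F)c1)C#N.[Cl-:1]`. In kind, the step is an attack by an anion on a halogen-bearing aromatic carbon. The substrate has a six-membered ring fused to a five-membered ring with three nitrogens. On the six-membered ring, C3 bears Cl1 and is bonded to a ring nitrogen and to a ring carbon. That ring carbon carries a phenyl ring with fluorines at both positions ortho to the core and a cyano group para to it. The carbon beyond it bears a seven-membered ring bonded through its nitrogen. The pyrazolide is a five-membered ring with two adjacent nitrogens. Its formal negative charge stands on N2. Two bonds change: C3-N2 forms and C3-Cl1 breaks. What are their lengths on each side of the barrier, and how much bonding do they carry at its top? Which partner gives up charge?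

The optimised reactant has C3-Cl1 measuring 1.75 Å at the start of the path. The saddle point shows C3-N2 at 2.11 Å and C3-Cl1 at 1.76 Å at the saddle point. GFN2-xTB provided the Wiberg bond orders and the charges. In these terms, the computed structure has C3-N2 with a bond order of 0.32 in the transition structure and C3-Cl1 with a bond order of 0.94. As for the flow of charge, the pyrazolide has given up charge at the saddle point, and the substrate has taken up charge at the saddle point. On the product side, the computation shows C3-N2 of length 1.41 Å in the path's last minimum.

How high does the barrier lie, and where does the step finish? For the energies, the zero is the two partners' complex, in gas-phase free energy (Grimme's treatment of low modes, 1 atm and 298 K), if nothing else is said. OrbMol v2 (a neural network potential) gave both energies and geometries. The computation shows a 6.8 kcal/mol barrier. For the step as a whole, the computed value is a reaction energy of -27.5 kcal/mol between the path's two minima, the products lying together as one complex. The path was followed from a single starting conformer. The potential stands in for ωB97M-V in def2-TZVPD. To agree with DFT on like steps, the energy of the saddle point was lowered by three tenths of a kcal/mol.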